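Student: How high is the barrier when `[H]/[N:6]=[N:9]/[C:2](=[CH2:8])N` closes to `NC1=NNC1`, and what does the transition state look like?

Tutor: Let me begin with somebody who had only the drawings and no number. The forecaster thought at once of a conjugated chain of four atoms folding up into a small ring. It reasoned that the two ends would have to twist toward each other to overlap, and that the cost of the small ring should be felt already at the top of the path. The forecaster argued that nitrogen atoms at the closing end would make matters worse, with neighbouring lone pairs expected to repel inside the ring. It reasoned that the amino group on C2 should stabilise the open chain, so that giving up the conjugation would be costly. The forecaster also judged that C8 and N6 would both carry plenty of electron density and should be poorly matched as they approach. From all this a high barrier was expected. The forecaster assumed that the closure would cost energy overall, and it concluded that the transition state should come late, with C8 and N6 expected to be close already.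

Now read the drawings yourself. The labelled reaction is `[H]/[N:6]=[N:9]/[C:2](N)=[CH2:8]>>N[C:2]1=[N:9][NH:6][CH2:8]1`. The chain runs from C8 through C2 and N9 to N6, and the amino group stays on C2 throughout. C8-N6 forms, and that closes a ring of four atoms in the product. C2-C8 drops to a single bond, C2-N9 rises to a double bond, and N9-N6 drops to a single bond. No bond breaks.

The question to start with is how close the two ends have come at the top. The optimised saddle point has a C8-N6 distance of 2.05 Å at the transition state, against a C8-N6 distance of 1.49 Å at the product end of the path. On that length, the blind forecast of 2.05 Å for C8-N6 at the transition state is exactly the calculated value and counts as a hit.

Next, how far have the bonds changed there? A word on terms: by bond order is meant the Wiberg bond order in the IAO basis, by charge the IAO charge, at B3LYP-D3(BJ)/def2-SVP. The new bond shows a bond order of 0.63 for C8-N6 at the transition state. Around the ring of four reacting atoms the calculation finds a bond order of 1.25 for C2-C8, a bond order of 1.46 for C2-N9 and a bond order of 1.38 for N9-N6. In terms of progress, C8-N6 stands at 60% of its change in bond order. Along the whole way, the path has a single stage. The blind forecast that the transition state would be late does not hold: the saddle point is central.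

That leaves the height. The convention is this: unless something else is named, an energy here is an electronic energy at ωB97M-V/def2-TZVP on geometries from B3LYP-D3(BJ)/def2-SVP in the gas phase, and a barrier is counted from the minimum at the reactant end of the path. The two ends of the path are linked by a reaction energy in electronic energy between the minima at the two ends of the path at ωB97M-V/def2-TZVP//B3LYP-D3(BJ)/def2-SVP in the gas phase that comes to 0.3 kcal/mol. For the climb itself the computed result is a barrier of 37.3 kcal/mol in electronic energy above the minimum at the reactant end of the path at ωB97M-V/def2-TZVP//B3LYP-D3(BJ)/def2-SVP in the gas phase. Set against this number, the blind forecast of 45.0 kcal/mol for the barrier in electronic energy above the minimum at the reactant end of the path at ωB97M-V/def2-TZVP//B3LYP-D3(BJ)/def2-SVP in the gas phase lies 7.7 kcal/mol over the calculated value.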